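`c1cc(C[C:6]#[CH:1])co1.C[S:2][OH:8]`

The question is how high the barrier of the step below stands, and what its number becomes as the kind of energy quoted is exchanged for the next one.

One partner is a terminal alkyne: C1 carries one hydrogen, and its neighbour C6 carries a methylene group that leads to a furan ring. The other partner is a sulfenic acid: S2 carries a methyl group and O8, and O8 carries H8. The reaction as drawn is `c1cc(C[C:6]#[CH:1])co1.C[S:2][OH:8]>>C[S@:2]([C:6](Cc1ccoc1)=[CH2:1])=[O:8]`. Comparing the two sides, H8 goes to C1 and S2 goes to C6. C1-H8 and C6-S2 form, and O8-H8 breaks. C1-C6 is drawn triple on the left and double on the right, and S2-O8 goes from single to double. The step drawn here, read from left to right, is a syn addition of a sulfenic acid to an alkyne over five centres, giving the vinyl sulfoxide.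

How high does the saddle point stand above the two separated molecules? In which direction does the number move once the vibrations enter? What does the treatment of the low modes do to it, and what does the standard state do? Where does the step end? Through all of this the saddle point remains the same structure, and only the quantity attached to it is exchanged.

What follows is electronic energy at ωB97M-V/def2-TZVP on geometries from B3LYP-D3(BJ)/def2-SVP in the gas phase wherever nothing else is named, with each barrier counted from the separated molecules. Counted this way, the step has a barrier of 10.3 kcal/mol in electronic energy above the separated molecules at ωB97M-V/def2-TZVP//B3LYP-D3(BJ)/def2-SVP in the gas phase.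

Zero-point energy is the energy of the vibrations that every molecule keeps even in its lowest vibrational state. With that term included, the calculation arrives at a barrier of 9.1 kcal/mol in electronic energy with zero-point energy above the separated molecules at ωB97M-V/def2-TZVP//B3LYP-D3(BJ)/def2-SVP in the gas phase. Enthalpy comes next, at a barrier of 8.3 kcal/mol in enthalpy above the separated molecules at ωB97M-V/def2-TZVP//B3LYP-D3(BJ)/def2-SVP in the gas phase.

The free energy is the next kind to place, and the harmonic treatment of the vibrations brings a barrier of 22.2 kcal/mol in free energy (harmonic, 1 atm) above the separated molecules at ωB97M-V/def2-TZVP//B3LYP-D3(BJ)/def2-SVP in the gas phase. Handling the low modes after Grimme brings a barrier of 22.6 kcal/mol in free energy (low modes after Grimme, 1 atm) above the separated molecules at ωB97M-V/def2-TZVP//B3LYP-D3(BJ)/def2-SVP in the gas phase. The standard state remains to be exchanged. The harmonic treatment then stands at a barrier of 20.3 kcal/mol in free energy (harmonic, 1 M) above the separated molecules at ωB97M-V/def2-TZVP//B3LYP-D3(BJ)/def2-SVP in the gas phase. The low-mode treatment stands at a barrier of 20.7 kcal/mol in free energy (low modes after Grimme, 1 M) above the separated molecules at ωB97M-V/def2-TZVP//B3LYP-D3(BJ)/def2-SVP in the gas phase.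

At the end of the path stands `[CH2:1]=[C:6](Cc1ccoc1)[S@@:2](C)=[O:8]`, in which sulfur bears the methyl group, O8 and C6, and C1 is a methylene end carrying the former H8. The step has a reaction energy of -24.1 kcal/mol in electronic energy between the minima at the two ends of the path at ωB97M-V/def2-TZVP//B3LYP-D3(BJ)/def2-SVP in the gas phase. The path has a reaction energy of -17.3 kcal/mol in electronic energy between the minima at the two ends of the path at B3LYP-D3(BJ)/def2-SVP in the gas phase.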